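On seeing `O=C(/[CH:1]=[CH:4]/CCCCCC)CO.[CH:9]1=[CH:3]C[CH:6]=[CH:5]1.FC(c1cc(NC(Nc2cc(cc(c2)C(F)(F)F)C(F)(F)F)=S)cc(c1)C(F)(F)F)(F)F>>C([C@H:1]1[C@H:3]2C[C@H:6]([CH:5]=[CH:9]2)[C@@H:4]1CCCCCC)(CO)=O.N(c1cc(C(F)(F)F)cc(c1)C(F)(F)F)C(=S)Nc1cc(cc(C(F)(F)F)c1)C(F)(F)F`, the forecaster thought that the diaryl thiourea would form no bond and would act as a double donor to the enone. The reaction is a Diels-Alder reaction of an unsaturated carbonyl compound with a thiourea beside it. The forecaster was shown the structures, the bonds that change, the method and what was asked, but no number. C4 carries the hexyl chain and C1 carries the carbonyl group. The hydroxyl group sits on the carbon next to the carbonyl group. The ring of the cyclopentadiene holds C6, C5, C9 and C3, and its methylene carbon becomes the bridge of the product. C4-C6 and C1-C3 form, C4-C1, C6-C5 and C9-C3 drop to single bonds, and C5-C9 rises to a double bond.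

The forecaster reasoned that the two nitrogen-hydrogen groups of the thiourea would bind the ketone oxygen and the neighbouring hydroxyl oxygen. That contact should draw electron density from the carbonyl group and lower the acceptor orbital of the alkene. The forecaster reasoned that C4 would be the main electrophilic site because it should carry the largest coefficient in that orbital. The diene should therefore attack through C6 and C4 first, and C1 should come behind. The forecaster expected C4-C6 to be the shorter forming bond and C1-C3 to be long. The hexyl chain on C4 should donate a little electron density and moderate this imbalance. The forecaster judged that activation by the thiourea would keep the bond at C4 the shorter of the two. For the barrier, the forecaster thought of simple enones with cyclopentadiene as the reference. The hexyl chain should raise that barrier somewhat, and the thiourea should lower it.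

Geometries and energies were computed with the neural network potential OrbMol v2. The potential was built to copy ωB97M-V/def2-TZVPD. Energies and geometries both include a correction from a small network taught on similar steps at the potential's target DFT level. Gas-phase electronic energy is meant, measured from the starting minimum; in that minimum the molecules form a single complex. This step has a barrier of 17.0 kcal/mol. The blind guess of 16.0 kcal/mol for the barrier came out 1.0 kcal/mol too low. The step also has an energy change of -20.6 kcal/mol from start to end of the path, with the products still together as one complex. The barrier counts from a single conformer and arrangement of the partners, and a lower one may exist.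

GFN2-xTB provided the Wiberg bond orders. Among the forming bonds, the calculation assigns a bond order of 0.40 for C4-C6 at the saddle point and a bond order of 0.15 for C1-C3. The alkene of the substrate carries a bond order of 1.42 for C4-C1. The diene ring carries a bond order of 1.43 for C6-C5, a bond order of 1.36 for C5-C9 and a bond order of 1.56 for C9-C3.

The geometries give C4-C6 of length 1.56 Å at the path's product end and C1-C3 measuring 1.59 Å at the path's end. The computed structure shows C4-C6 of length 2.04 Å at the transition state. The guess of 2.08 Å for C4-C6 proved 0.04 Å too long. The same structure has C1-C3 measuring 2.53 Å in the transition structure. The forecast of 2.62 Å for C1-C3 proved 0.09 Å too long. Not drawn is a hydrogen bond at all three points, from a hydrogen on nitrogen of the diaryl thiourea to a carbonyl oxygen. The drawing leaves out a hydrogen bond from another hydrogen on nitrogen of the diaryl thiourea to a carbonyl oxygen of the substrate, present at the start and at the transition state. The carbonyl group on the alkene lies away from the diene (exo), and the other approach is not told here.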